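My step, as drawn: `c1ccc([C:3]#[N+:5][S-:9])cc1.C/[CH:6]=[CH:4]/C>>C[C@H:6]1[C:3](c2ccccc2)=[N:5][S:9][C@@H:4]1C`. The forecaster thought of a weakly bound dipole of high energy meeting a double bond. As drawn, from left to right, this step is a 1,3-dipolar cycloaddition of a nitrile sulfide to an alkene. Partner A is `[S-:9][N+:5]#[C:3]c1ccccc1`, which bears C3, N5 and S9, and partner B is `C/[CH:6]=[CH:4]/C`, which bears C4 and C6.

I read the drawing before anything else. A phenyl ring sits on C3. C3, N5 and S9 are joined in a chain, with a triple bond from C3 to N5, a formal plus on nitrogen and a formal minus on sulfur. Partner B has a methyl group on each of C4 and C6. Two bonds form: C3-C6 and S9-C4. C6-C4 drops to a single bond. In the product, C3 and N5 are joined by a double bond. The product is a five-membered ring. That ring holds one sulfur, one nitrogen and three carbons.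

Now the forecast, step by step. The forecaster judged the step strongly exothermic. It concluded that the transition state should come early, with both new bonds still long and both partners only slightly bent. The forecaster reasoned that the phenyl group would temper the carbon end of the dipole slightly. It reasoned that the two methyl groups would raise the occupied orbital of the alkene. It expected them also to get in the way at both reacting carbons and to lift the barrier a little. The forecaster expected the two forming bonds to be unequal. It argued that C3-C6 would join compact orbitals and stay the shorter contact. The forecaster reasoned that the large, soft sulfur would overlap at a greater distance. S9-C4 should stay considerably longer.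

I put that aside and go to the calculation. My order is fixed: geometry, then bond orders, then charge, then energy.

The calculation locates a saddle point with a single imaginary frequency of 350i cm-1. Along the path the bonds change in one stage. I look at the motion in that mode. C3-C6 makes up 75% of the stretching of the two forming bonds in the imaginary mode, and S9-C4 makes up 25% of the stretching of the two forming bonds in the imaginary mode.

Now the contacts themselves, one at a time. The optimised saddle point has C3-C6 measuring 2.24 Å at the transition state. The forecast of 2.20 Å for C3-C6 was 0.04 Å too short, which counts as a hit. I move to the sulfur side. The same structure has S9-C4 measuring 2.78 Å. The forecast of 2.60 Å for S9-C4 was 0.18 Å too short. For scale I need the finished ring. There I read C3-C6 measuring 1.53 Å at the product end of the path and S9-C4 measuring 1.86 Å.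

Distance is one measure. Bond order is the next one. Bond orders are Wiberg bond orders in the IAO basis and charges are IAO charges, at B3LYP-D3(BJ)/def2-SVP. How far have the new bonds come? The saddle point has C3-C6 with a bond order of 0.29 at the transition state and S9-C4 with a bond order of 0.24. The old multiple bonds stand as C3-N5 with a bond order of 2.10 and C6-C4 with a bond order of 1.62. I convert the new bonds into progress. C3-C6 stands at 30% of its change in bond order, and S9-C4 stands at 25% of its change in bond order. On average the two forming bonds stand at 27% of their change in bond order. The blind forecast that the transition state would be early holds: the saddle point is early.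

Charge is next. I count by partner, then by atom. Partner A has taken up 0.03 e of charge at the transition state, and partner B has given up 0.03 e of charge at the transition state. For sulfur I set a charge of -0.10 e on S9 at the reactant end of the path beside a charge of 0.01 e on S9 at the transition state. For the carbon that bears the phenyl ring I set a charge of 0.12 e on C3 at the reactant end of the path beside a charge of 0.10 e on C3 at the transition state.

I am ready for energies. Unless something else is named, an energy here is an electronic energy at ωB97M-V/def2-TZVP on geometries from B3LYP-D3(BJ)/def2-SVP in the gas phase and a barrier is counted from the separated molecules. I begin with the orbitals of each partner. Partner A brings the HOMO of partner A at -5.7 eV at B3LYP-D3(BJ)/def2-SVP and the LUMO of partner A at -1.9 eV at B3LYP-D3(BJ)/def2-SVP. Partner B brings the HOMO of partner B at -6.6 eV at B3LYP-D3(BJ)/def2-SVP and the LUMO of partner B at 0.7 eV at B3LYP-D3(BJ)/def2-SVP. Which pairing lies closer? The gap from the HOMO of partner A to the LUMO of partner B at B3LYP-D3(BJ)/def2-SVP, 6.4 eV, is larger than the gap from the HOMO of partner B to the LUMO of partner A at B3LYP-D3(BJ)/def2-SVP, 4.6 eV.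

Then the price of reshaping the two molecules. The electronic distortion energy of partner B at B3LYP-D3(BJ)/def2-SVP in the gas phase, 6.7 kcal/mol, is smaller than that of partner A, 16.3 kcal/mol. I close that account now. The 16.3 kcal/mol of electronic energy to distort partner A, the 6.7 kcal/mol of electronic energy to distort partner B and the electronic interaction energy of -16.4 kcal/mol between them add up to the barrier of 6.6 kcal/mol in electronic energy above the separated molecules at B3LYP-D3(BJ)/def2-SVP in the gas phase.

A continuum around the molecules is my next check. The barrier, counted from the separated molecules, rises by 1.2 kcal/mol on the way from the gas phase into a conductor-like polarizable continuum model of toluene, at B3LYP-D3(BJ)/def2-SVP, in electronic energy. I try the other continuum setting as well. The barrier, counted from the separated molecules, rises by 2.3 kcal/mol on the way from the gas phase into a conductor-like polarizable continuum model of acetonitrile, at B3LYP-D3(BJ)/def2-SVP, in electronic energy.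

I want the whole step too. The two sides differ by a -51.7 kcal/mol reaction energy in electronic energy between the separate, relaxed molecules of the two sides at ωB97M-V/def2-TZVP//B3LYP-D3(BJ)/def2-SVP in the gas phase.

One question remains, the height of the barrier. Keeping the structures of the saddle point and of the minima on both sides as B3LYP-D3(BJ)/def2-SVP gave them, the barrier in electronic energy above the separated molecules in the gas phase is 6.6 kcal/mol at B3LYP-D3(BJ)/def2-SVP, 13.0 kcal/mol at M06-2X/def2-TZVP, 6.2 kcal/mol at PBE0-D3(BJ)/def2-SVP, 10.5 kcal/mol at ωB97X-D/def2-SVP and 11.4 kcal/mol at ωB97M-V/def2-TZVP. The blind forecast of 13.0 kcal/mol for the barrier in electronic energy above the separated molecules at ωB97M-V/def2-TZVP//B3LYP-D3(BJ)/def2-SVP in the gas phase was 1.6 kcal/mol too high, which counts as a hit.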